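Exam question: for the step `O=[c:9]1[o:2][c:3](-c2cccc(-c3ccccc3Cl)c2)[n:6][s:8]1>>O=[C:9]=[O:2].Clc1ccccc1-c1cccc([C:3]#[N+:6][S-:8])c1`, how high is the barrier, and what do the breaking bonds look like at the transition state?

At first sight of the structures the forecaster pictured a single lopsided event that would split the ring into carbon dioxide and a dipole. As drawn, from left to right, this step is a loss of carbon dioxide from a 1,3,4-oxathiazol-2-one to a nitrile sulfide. The reactant `O=[c:9]1[o:2][c:3](-c2cccc(-c3ccccc3Cl)c2)[n:6][s:8]1` is a five-membered ring of O2, C3, N6, S8 and C9. C9 stands between O2 and S8 and carries the exocyclic oxygen. C3 stands between O2 and N6 and carries a phenyl ring, and that ring bears an ortho-chlorophenyl group at its meta position. The drawing breaks two ring bonds, C3-O2 and S8-C9. On the right of the arrow, C9 leaves with O2 and the exocyclic oxygen as `O=C=O`. C3, N6 and S8 make up `[S-:8][N+:6]#[C:3]c1cccc(-c2ccccc2Cl)c1`, drawn with a triple bond between C3 and N6, a positive formal charge on N6 and a negative formal charge on S8.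

The forecaster reasoned that C3-O2 would be stiff and strong. It argued that this ring bond would have ester-like reinforcement from the neighbouring nitrogen and from the lone pair of the ring oxygen. To the forecaster, this bond would therefore stretch only moderately at the saddle point. S8-C9 was thought to be a thioester-type carbon-sulfur bond, longer and weaker from the outset. The forecaster expected it to stretch substantially, since sulfur should be well suited to carry the negative charge of the dipole.

The forecaster reasoned that the barrier would come from the lost stabilisation of the ring and from the cost of a high-energy dipole. It argued that the carbon dioxide already taking shape at the saddle point would repay part of that cost. The biaryl substituent should conjugate weakly with the incipient nitrile carbon and should ease the barrier only marginally. For the position of the saddle point, the forecaster reasoned that the more advanced bond would be past its midpoint while the other would not be. It reasoned that the carbon dioxide fragment would be nearly linear while the dipole would still be bent. The forecaster concluded that the transition state would be central.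

The height of the barrier is the first item of the answer. Barriers are counted from the minimum at the reactant end of the path; unless something else is named they are given in electronic energy, in the gas phase, at ωB97M-V/def2-TZVP//B3LYP-D3(BJ)/def2-SVP. The barrier in electronic energy above the minimum at the reactant end of the path in the gas phase, always with the saddle point and the minima on both sides as optimised at B3LYP-D3(BJ)/def2-SVP, comes to 33.9 kcal/mol at B3LYP-D3(BJ)/def2-SVP, 34.4 kcal/mol at B3LYP-D3(BJ)/6-31G(d), 33.3 kcal/mol at B3LYP-D3(BJ)/def2-TZVP, 41.0 kcal/mol at ωB97X-D/def2-TZVP and 41.6 kcal/mol at ωB97M-V/def2-TZVP. The blind forecast of 29.0 kcal/mol for the barrier in electronic energy above the minimum at the reactant end of the path at ωB97M-V/def2-TZVP//B3LYP-D3(BJ)/def2-SVP in the gas phase came out 12.6 kcal/mol too low. The far end of the path belongs to the same account, and the step as a whole comes to a reaction energy of 17.5 kcal/mol in electronic energy between the minima at the two ends of the path at ωB97M-V/def2-TZVP//B3LYP-D3(BJ)/def2-SVP in the gas phase.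

The geometry of the saddle point is the second item. The optimised structure there carries a single imaginary frequency of 407i cm-1, and the path has a single stage. For the bond to the ring oxygen, the calculation has a C3-O2 distance of 1.37 Å at the reactant end of the path and a C3-O2 distance of 2.05 Å at the transition state. The forecast of 1.82 Å for C3-O2 came out 0.23 Å too short. On the sulfur side, the same two points of the path give an S8-C9 distance of 1.79 Å at the reactant end of the path and an S8-C9 distance of 2.20 Å at the transition state. The forecast of 2.32 Å for S8-C9 came out 0.12 Å too long, which counts as a hit. The motion over the saddle point involves both bonds: C3-O2 makes up 58% of the stretching of the two breaking bonds in the imaginary mode, and S8-C9 makes up 42% of the stretching of the two breaking bonds in the imaginary mode.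

The third item is the electronic picture of the same structure. Charges are IAO charges and bond orders are Wiberg bond orders in the IAO basis, at B3LYP-D3(BJ)/def2-SVP. The saddle point shows a C3-O2 bond order of 0.27 at the transition state and an S8-C9 bond order of 0.52. Beside them stand a C3-N6 bond order of 2.22 and a C9-O2 bond order of 1.55. At the carbonyl carbon the calculation sets C9 with a charge of 0.37 e at the reactant end of the path beside C9 with a charge of 0.52 e at the transition state. At the ring oxygen it sets O2 with a charge of -0.30 e at the reactant end of the path beside O2 with a charge of -0.43 e at the transition state.

The last item is the position of the saddle point on the path. C3-O2 has covered 74% of the way to its product bond order, and S8-C9 has covered 50% of the way to its product bond order. The two breaking bonds have made 62% of their change in bond order on average. The blind forecast that the transition state would be central does not hold: the transition state is late.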